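The nitrile oxide `C=C[C:8]#[N+:7][O-:6]` has three atoms in a row that can react: C8, N7 and O6. C8 carries a vinyl group, N7 has the formal positive charge, and O6 is the terminal oxygen with the formal negative charge. The alkene `[CH2:4]=[CH:2]COC` offers two carbons. C2 carries a methoxymethyl group, and C4 is an unsubstituted methylene end.

Which atom goes to which? C8 and O6 must each find one alkene carbon, and there are two ways to pair them. On the substituted carbon at carbon path, C8-C2 forms and O6-C4 forms: `C=C[C:8]#[N+:7][O-:6].COC[CH:2]=[CH2:4]>>C=C[C:8]1=[N:7][O:6][CH2:4][C@@H:2]1COC`. On the substituted carbon at oxygen path, C8-C4 forms and O6-C2 forms: `C=C[C:8]#[N+:7][O-:6].COC[CH:2]=[CH2:4]>>C=C[C:8]1=[N:7][O:6][C@H:2](COC)[CH2:4]1`. Either way, the ring that closes holds C8, N7, O6 and the two alkene carbons. The methoxymethyl group stands next to C8 in `C=C[C:8]1=[N:7][O:6][CH2:4][C@@H:2]1COC` and next to O6 in `C=CC1=NO[C@H](COC)C1`.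

Which pairing should have the lower barrier? The forecaster thought that the largest orbital coefficient of the alkene would lie on the unsubstituted end C4. The forecaster reasoned that C4 should pair with C8, leaving O6 for C2. The forecaster argued that a substituent on the carbon bonding to C8 would stand against the vinyl group there and cost energy. The forecaster reasoned that the same substituent would sit at the more distant end of the forming ring if it were bonded to oxygen. The forecaster judged that both effects would push the same way. The forecaster expected that the path forming C8-C4 and O6-C2 would have the lower barrier.

The level is ωB97M-V/def2-TZVP//B3LYP-D3(BJ)/def2-SVP in the gas phase and the energies are given in electronic energy, unless something else is named; a barrier is counted from the separated molecules. The blind forecast that the substituted carbon at oxygen path would have the lower barrier does not hold: the barrier in electronic energy above the separated molecules at ωB97M-V/def2-TZVP//B3LYP-D3(BJ)/def2-SVP in the gas phase on the substituted carbon at carbon path, 13.9 kcal/mol, and that on the substituted carbon at oxygen path, 13.0 kcal/mol, are about the same.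

How far apart are the two barriers? The barrier in electronic energy above the separated molecules at ωB97M-V/def2-TZVP//B3LYP-D3(BJ)/def2-SVP in the gas phase of the substituted carbon at oxygen path and that of the substituted carbon at carbon path lie 0.9 kcal/mol apart, which counts as about the same. The substituted carbon at oxygen path and the substituted carbon at carbon path lie too close to name a winner.

What do the two transition states share? Each path is one reaction step, and at each transition state the reacting atoms form a ring of five atoms. The bond orders are of Wiberg's kind, in the IAO basis and the charges are IAO charges, at B3LYP-D3(BJ)/def2-SVP. Take the substituted carbon at carbon path: C8-C2 has made 31% of its change in bond order at the transition state of the substituted carbon at carbon path, and O6-C4 has made 26% of its change in bond order. For the substituted carbon at oxygen path, the two new bonds are C8-C4 and O6-C2: C8-C4 has made 30% of its change in bond order at the transition state of the substituted carbon at oxygen path, and O6-C2 has made 21% of its change in bond order. The transition state is early in both paths.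

Where does the charge sit at these points? C8 carries the vinyl group on both paths and is the place to begin. The charge on C8 at the transition state of the substituted carbon at carbon path, 0.04 e, and that at the transition state of the substituted carbon at oxygen path, 0.04 e, are about the same. The oxygen and the two alkene carbons on the substituted carbon at carbon path show -0.30 e on O6 at the transition state of the substituted carbon at carbon path, -0.16 e on C2 and -0.25 e on C4. The same three atoms on the substituted carbon at oxygen path show -0.32 e on O6 at the transition state of the substituted carbon at oxygen path, -0.31 e on C4 and -0.11 e on C2.

What lies at the end of each path? Both products keep the vinyl group on C8, and in each C8 is now double-bonded to N7 and C2 is now single-bonded to C4 inside a ring of five atoms. How do the two reactions compare from end to end? The reaction energy in electronic energy between the separate, relaxed molecules of the two sides at ωB97M-V/def2-TZVP//B3LYP-D3(BJ)/def2-SVP in the gas phase on the substituted carbon at oxygen path, -53.3 kcal/mol, is lower than that on the substituted carbon at carbon path, -51.2 kcal/mol.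

The method used for the geometries gives barriers of its own. The barrier in electronic energy above the separated molecules at B3LYP-D3(BJ)/def2-SVP in the gas phase on the substituted carbon at oxygen path, 7.8 kcal/mol, is lower than that on the substituted carbon at carbon path, 9.0 kcal/mol.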